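The bonds to be made and broken can be read from `COC(=O)[CH:2]=[N+:1]=[N-:6].C[C:3](C(=O)C(F)(F)F)=[CH2:9]>>COC(=O)[C@@H:2]1[N:1]=[N:6][C@@:3](C)(C(=O)C(F)(F)F)[CH2:9]1`. Two bonds form, C2-C9 and N6-C3, and none breaks as drawn. C2-N1 drops to a single bond, and C9-C3 drops to a single bond. N1-N6 is drawn double on both sides. C2 carries the ester group and a hydrogen, C3 carries a methyl group and a carbonyl group bearing the trifluoromethyl group, and C9 is a methylene end. The product is a ring of five atoms: C2, N1, N6, C3 and C9 in turn.

As drawn, from left to right, this step is a 1,3-dipolar cycloaddition of a diazo compound to an alkene.

At the saddle point the reacting atoms form a ring of five atoms. That saddle point and the minima on both sides were optimised at B3LYP-D3(BJ)/def2-SVP, and each further level in this discussion is a single point on those geometries. Two questions are open. How high is the barrier at each level, and how far does the number differ from one level to another? And how much energy does the step release at each?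

Unless the sentence names something else, read every energy as electronic energy at B3LYP-D3(BJ)/def2-SVP in the gas phase and every barrier as measured from the separated molecules. The calculation gives a 7.7 kcal/mol barrier at B3LYP-D3(BJ)/def2-SVP in the gas phase, in electronic energy, above the separated molecules. For the whole step it finds a reaction energy of -23.6 kcal/mol at B3LYP-D3(BJ)/def2-SVP in the gas phase, in electronic energy, between the separate, relaxed molecules of the two sides.

The single points take one functional after another and, within each functional, one basis set after another. The opening pair shares a functional. Its first member yields a 9.8 kcal/mol barrier at M06-2X/6-31G(d)//B3LYP-D3(BJ)/def2-SVP in the gas phase, in electronic energy, above the separated molecules. For the step itself there is a reaction energy of -32.1 kcal/mol at M06-2X/6-31G(d)//B3LYP-D3(BJ)/def2-SVP in the gas phase, in electronic energy, between the separate, relaxed molecules of the two sides. From B3LYP-D3(BJ)/def2-SVP to M06-2X/6-31G(d)//B3LYP-D3(BJ)/def2-SVP the barrier, counted from the separated molecules, rises by 2.1 kcal/mol; both barriers are in electronic energy in the gas phase.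

The second member keeps the functional and takes another basis set. On the same geometries it yields an 11.3 kcal/mol barrier at M06-2X/6-311+G(d,p)//B3LYP-D3(BJ)/def2-SVP in the gas phase, in electronic energy, above the separated molecules. The step comes out with a reaction energy of -27.4 kcal/mol at M06-2X/6-311+G(d,p)//B3LYP-D3(BJ)/def2-SVP in the gas phase, in electronic energy, between the separate, relaxed molecules of the two sides. From B3LYP-D3(BJ)/def2-SVP to M06-2X/6-311+G(d,p)//B3LYP-D3(BJ)/def2-SVP the barrier, counted from the separated molecules, rises by 3.6 kcal/mol; both barriers are in electronic energy in the gas phase.

The other functional comes now, again with two basis sets. Its first member supplies an 11.0 kcal/mol barrier at ωB97X-D/def2-SVP//B3LYP-D3(BJ)/def2-SVP in the gas phase, in electronic energy, above the separated molecules. The two sides of the step stand at a reaction energy of -30.8 kcal/mol at ωB97X-D/def2-SVP//B3LYP-D3(BJ)/def2-SVP in the gas phase, in electronic energy, between the separate, relaxed molecules of the two sides. From B3LYP-D3(BJ)/def2-SVP to ωB97X-D/def2-SVP//B3LYP-D3(BJ)/def2-SVP the barrier, counted from the separated molecules, rises by 3.3 kcal/mol; both barriers are in electronic energy in the gas phase.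

One level remains, with the same functional and the basis set already met in the opening pair. The saddle point here carries a 12.4 kcal/mol barrier at ωB97X-D/6-311+G(d,p)//B3LYP-D3(BJ)/def2-SVP in the gas phase, in electronic energy, above the separated molecules. For the step there is a reaction energy of -28.1 kcal/mol at ωB97X-D/6-311+G(d,p)//B3LYP-D3(BJ)/def2-SVP in the gas phase, in electronic energy, between the separate, relaxed molecules of the two sides. From B3LYP-D3(BJ)/def2-SVP to ωB97X-D/6-311+G(d,p)//B3LYP-D3(BJ)/def2-SVP the barrier, counted from the separated molecules, rises by 4.7 kcal/mol; both barriers are in electronic energy in the gas phase.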